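On seeing `FC(F)[CH2:7][OH:1].Fc1cccc([C:4](C(F)(F)F)=[O:5])c1>>FC(F)[CH:7]=[O:1].Fc1cccc([C@@H:4](C(F)(F)F)[OH:5])c1`, the forecaster pictured one closed cycle through C7, H7, C4, O5, H1 and O1. The step drawn here, read from left to right, is an uncatalysed transfer of two hydrogens from an alcohol to a carbonyl group. Partner A is `[OH:1][CH2:7]C(F)F`, which bears O1, H7, C7 and H1, and partner B is `[O:5]=[C:4](c1cccc(F)c1)C(F)(F)F`, which bears C4 and O5.

The drawing can be read atom by atom. In partner A, C7 carries the difluoromethyl group, H7, a second hydrogen and O1, and O1 carries H1. In partner B, C4 carries the trifluoromethyl group and a fluorinated aromatic ring, and it is doubly bonded to O5. On the right of the arrow, C7 is doubly bonded to O1 and has lost H7, while C4 bears the former H7 and O5 bears the former H1. Two bonds break, H7-C7 and O1-H1, and two form, H7-C4 and H1-O5. C7-O1 rises to a double bond, and C4-O5 drops to a single bond.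

The forecaster reasoned that the trifluoromethyl group and the fluorinated ring would make C4 strongly electrophilic. C4 should then accept H7 readily. O5 should be less basic, yet it should still take H1 once H7 was arriving. The forecaster argued that the difluoromethyl group would weaken the hydride-donating ability of H7-C7. It expected the same group to raise the cost of forming the aldehyde. It also expected that group to make O1-H1 more acidic and to ease the shift of H1. The forecaster judged that this step would pay an intrinsic price for lining up two heavy-atom frameworks and for bridging H7 between two carbons. It expected the activated ketone to offset the deactivated alcohol in the estimate of the barrier.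

For the geometry, H7 was expected to lie roughly midway between C7 and C4. The transfer of H1 between the two oxygens should run somewhat ahead, with O1-H1 only moderately stretched. Near-neutral energetics and a symmetric-looking bridge should place the transition state centrally.

The calculation now takes up the same questions in turn, beginning with the shape of the path and its height. Unless the sentence names something else, read every energy as electronic energy at PBE0-D3(BJ)/def2-SVP on geometries from B3LYP-D3(BJ)/def2-SVP in the gas phase and every barrier as measured from the separated molecules. The path runs in one stage. The saddle point on this path carries a single imaginary frequency of 1424i cm-1. For its height, the calculation gives a 22.2 kcal/mol barrier at B3LYP-D3(BJ)/def2-SVP in the gas phase, in electronic energy, above the separated molecules. Next comes a 20.3 kcal/mol barrier at PBE0-D3(BJ)/def2-SVP//B3LYP-D3(BJ)/def2-SVP in the gas phase, in electronic energy, above the separated molecules. The blind forecast of 35.0 kcal/mol for the barrier in electronic energy above the separated molecules at PBE0-D3(BJ)/def2-SVP//B3LYP-D3(BJ)/def2-SVP in the gas phase proved 14.7 kcal/mol too high.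

Between the two sides of the equation stands a 6.2 kcal/mol reaction energy at PBE0-D3(BJ)/def2-SVP//B3LYP-D3(BJ)/def2-SVP in the gas phase, in electronic energy, between the separate, relaxed molecules of the two sides. At this level, the step is more uphill than the forecaster's guess of near-neutral energetics. The cost of bringing each molecule into its saddle-point shape is the next question. The electronic distortion energy of partner A at B3LYP-D3(BJ)/def2-SVP in the gas phase, 54.0 kcal/mol, is larger than that of partner B, 15.9 kcal/mol. Once distorted, the two molecules meet with an electronic interaction energy of -47.6 kcal/mol between the two distorted partners at the transition state at B3LYP-D3(BJ)/def2-SVP in the gas phase. The frontier orbitals of the separate molecules come after that. The gap from the HOMO of partner B to the LUMO of partner A at B3LYP-D3(BJ)/def2-SVP, 9.0 eV, is larger than the gap from the HOMO of partner A to the LUMO of partner B at B3LYP-D3(BJ)/def2-SVP, 5.2 eV.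

The geometry of the saddle point begins with the bond that H7 leaves. The path takes H7-C7 measuring 1.11 Å at the reactant end of the path to H7-C7 measuring 1.33 Å at the transition state. The forecast of 1.35 Å for H7-C7 proved 0.02 Å too long, which counts as a hit. The bond that H1 leaves comes next, and here the path takes O1-H1 measuring 0.97 Å at the reactant end of the path to O1-H1 measuring 1.23 Å at the transition state. The forecast of 1.15 Å for O1-H1 proved 0.08 Å too short, which counts as a hit. On the receiving side, the optimised structure has H7-C4 measuring 1.35 Å and H1-O5 measuring 1.16 Å. The product structure has H7-C4 measuring 1.10 Å at the product end of the path and H1-O5 measuring 0.97 Å.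

The last question is how far each bond has come at the saddle point. The bond orders are of Wiberg's kind, in the IAO basis, at B3LYP-D3(BJ)/def2-SVP. The bond order of H7-C7 at the transition state, 0.46, is larger than that of O1-H1, 0.39. The bond order of H7-C4 at the transition state, 0.44, and that of H1-O5, 0.47, are about the same. The two carbon-oxygen bonds stand at a C7-O1 bond order of 1.35 at the transition state and a C4-O5 bond order of 1.28. Along the path H1-O5 and H7-C4 change together. H7-C7 and H7-C4 are about equally far along at the transition state, and H1-O5 and O1-H1 are about equally far along at the transition state. On average the four forming and breaking bonds stand at 52% of their change in bond order at the transition state. The blind forecast that the transition state would be central holds: the transition state is central. B3LYP-D3(BJ)/def2-SVP puts this step's barrier too low: on the same geometries ωB97M-V/def2-TZVP gives 32.5 kcal/mol.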